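Look first at the azomethine ylide, `C/[N+:7]([CH2-:2])=[CH:8]\C`. N7 carries a methyl group and joins two carbons. C2 is a methylene end with the formal negative charge, while C8, double-bonded to the formally positive N7, carries one hydrogen and a methyl group. The alkyne, `C[C:4]#[C:6]CO`, has two unlike ends as well: C4 bears a methyl group and C6 bears a hydroxymethyl group, with the hydroxyl oxygen one carbon away from C6.

What can these two partners make? Each end of the ylide has to bond to one alkyne carbon, and there are two ways to pair them. Path 2 joins C2 to C4 and C8 to C6: `C/[N+:7]([CH2-:2])=[CH:8]\C.C[C:4]#[C:6]CO>>C[N:7]1[CH2:2][C:4](C)=[C:6](CO)[C@H:8]1C`. Path 1 joins C2 to C6 and C8 to C4: `C/[N+:7]([CH2-:2])=[CH:8]\C.C[C:4]#[C:6]CO>>C[N:7]1[CH2:2][C:6](CO)=[C:4](C)[C@H:8]1C`. On either path two bonds form, C8-N7 drops to a single bond, C4-C6 drops from a triple to a double bond, and a ring of five atoms closes. The two products differ in where the hydroxymethyl group stands: `C[C:4]1=[C:6](CO)[C@@H:8](C)[N:7](C)[CH2:2]1` has it on the ring carbon next to C8, and `C[C:4]1=[C:6](CO)[CH2:2][N:7](C)[C@@H:8]1C` has it on the ring carbon next to C2.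

Which pairing should have the lower barrier? From the structures one would expect C2 to be the more nucleophilic end of the ylide, with C8 held back by its methyl group. The forecaster reasoned that methyl would be the stronger donor of the two alkyne substituents. It expected the empty orbital of the alkyne to have its larger lobe at C6, and it thought that the hydroxymethyl group would make C6 a little more electrophilic, a premise that is probably mistaken, as the usual picture makes C4 the more electrophilic carbon, with the larger lobe. The forecaster argued from that premise that pairing C2 with C6 would give the better orbital match and the more favorable charge distribution. The forecaster thought that the groups on C8 and C6 would get in each other's way on path 2 more than the groups on C8 and C4 on path 1. It reasoned that the hydroxyl hydrogen could reach toward C2 on path 1 and that no such contact would be open on path 2. The forecaster expected that path 1 would have the lower barrier.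

The setting, unless another is named: electronic energy, ωB97M-V/def2-TZVP//B3LYP-D3(BJ)/def2-SVP, the gas phase, with a barrier measured from the separated molecules. The blind forecast that path 1 would have the lower barrier does not hold: the barrier in electronic energy above the separated molecules at ωB97M-V/def2-TZVP//B3LYP-D3(BJ)/def2-SVP in the gas phase on path 1, -1.8 kcal/mol, and that on path 2, -1.6 kcal/mol, are about the same.

How far apart do the two paths come? The barrier in electronic energy above the separated molecules at ωB97M-V/def2-TZVP//B3LYP-D3(BJ)/def2-SVP in the gas phase of path 2 and that of path 1 lie 0.2 kcal/mol apart, which counts as about the same. Path 1 and path 2 lie too close to name a winner.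

What of the products? Both rings carry the same atoms and the same groups. For these two rings, the reaction energy in electronic energy between the separate, relaxed molecules of the two sides at ωB97M-V/def2-TZVP//B3LYP-D3(BJ)/def2-SVP in the gas phase on path 1, -91.6 kcal/mol, and that on path 2, -91.6 kcal/mol, are about the same.

Now the transition states themselves. Charges are IAO charges and bond orders are Wiberg bond orders in the IAO basis, at B3LYP-D3(BJ)/def2-SVP. In both, the reacting atoms form a ring of five atoms: C2, C4, C6, C8 and N7. Where on the path does each one stand? The transition state is early in both paths.

Do the two new bonds of a path keep different paces? At the transition state of path 2, C2-C4 and C8-C6 are about equally far along, and at the transition state of path 1, C2-C6 and C8-C4 are about equally far along.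

Set side by side, the two paths are about the same in the mean share of their change in bond order that the two forming bonds have made, the charge on C8, the charge on C2 and the synchronicity, all at the transition state. The alkyne carbons remain to be read. Path 1 shows a charge of -0.09 e on C4 at the transition state of path 1 and a charge of -0.11 e on C6. Path 2 shows a charge of -0.13 e on C6 at the transition state of path 2 and a charge of -0.07 e on C4.

What happens to the comparison of barriers when the energies come from the level of the geometry itself? On that footing, the barrier in electronic energy above the separated molecules at B3LYP-D3(BJ)/def2-SVP in the gas phase on path 1, -3.8 kcal/mol, and that on path 2, -3.6 kcal/mol, are about the same.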